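Take the reacting atoms one at a time, and you can read off what sits on each of them from the drawing: `[CH:2]#[N+:8][O-:4].CC(C)(C)/[CH:3]=[CH:9]/[N+](=O)[O-]>>CC(C)(C)[C@@H:3]1[CH:2]=[N:8][O:4][C@H:9]1[N+](=O)[O-]`. On the left stands a chain of three heavy atoms, `[CH:2]#[N+:8][O-:4]`. C2 carries one hydrogen and a triple bond to N8, and N8 in turn carries O4; N8 bears the formal plus charge and O4 the formal minus charge. The other molecule, `CC(C)(C)/[CH:3]=[CH:9]/[N+](=O)[O-]`, has a double bond between C3 and C9, and each of these two carbons carries one hydrogen. What else sits on C3? A tert-butyl group, attached through its quaternary carbon. And on C9? A nitro group, attached through its nitrogen, so a formally charged nitrogen stands right next to a reacting atom.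

The step drawn here, read from left to right, is a 1,3-dipolar cycloaddition of a nitrile oxide to an alkene.

Now follow the atoms across the arrow. Which new bonds must appear? You can count two. C2-C3 forms, joining the carbon end of the nitrile oxide to the carbon with the tert-butyl group. O4-C9 forms, joining the oxygen end to the carbon with the nitro group. Does any bond break as drawn? None does. What becomes of the multiple bonds, then? C2-N8 drops to a double bond, and C3-C9 drops to a single bond. N8 and O4 stay joined by a single line on both sides of the arrow, and their formal charges are gone on the right.

Look at what you get: `CC(C)(C)[C@@H:3]1[CH:2]=[N:8][O:4][C@H:9]1[N+](=O)[O-]`. This product is a ring of five atoms, running C3, C2, N8, O4, C9 and back to C3. The tert-butyl group keeps its place on C3, the nitro group keeps its place and its drawn charges on C9, and C2 keeps its hydrogen. C9 now carries two atoms other than carbon, O4 and the nitrogen of the nitro group, and both C3 and C9 are drawn as stereocentres.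

Both new bonds belong to the same step, and a path runs from its saddle point down to both ends. At that saddle point the reacting atoms form a ring of five atoms. How far along the path does it lie?

At B3LYP-D3(BJ)/def2-SVP in the gas phase: electronic energies, counted from the complex of the two partners; a bond's progress is the share made of its change in Wiberg bond order between the path's two ends. The barrier comes to 18.8 kcal/mol, the reaction energy to -33.7 kcal/mol. At the saddle point C2-C3 measures 2.13 Å (bond order 0.35) and O4-C9 measures 2.35 Å (bond order 0.20). There the two forming bonds have come 28% of their way on the mean; in its class, 1,461 steps computed alike, the median is 26% and eight of ten lie between 21% and 31%: this step lies inside that span. Cut in two at their median reaction energy, -34.6 kcal/mol, these steps part so: the more downhill half has its saddle points at a median of 24%, the other half at 29%: in this class the bonds have come less far at the saddle points of the more downhill steps; this step is of the less downhill half. Taken class by class, 87 classes computed alike: the classes' saddle points lie at a median of 27% in the third with the most downhill median reaction energies (-107.9 kcal/mol to -31.5 kcal/mol), 39% in the middle third, 51% in the third at the uphill end (-9.5 kcal/mol to +39.7 kcal/mol); this step's class, at -34.6 kcal/mol, belongs to the first third; for related steps textbooks know this direction, the more downhill the earlier the saddle point, as the Hammond postulate. A next step of this step's class has 5 points to allow for around the class's median: eight of ten or more of its steps keep within that; less far the more downhill that next step is. On the same geometries the more reliable ωB97M-V/def2-TZVP gives this step a reaction energy of -43.6 kcal/mol. At ωB97M-V/def2-TZVP the median reaction energy for this step's class would be about -45 kcal/mol in place of -34.6 kcal/mol.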